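`[H]/[N:1]=[CH:9]\[C:8](N)=[NH+:2]/[CH2-:4]`

One bond has to be made: C4-N1 forms, and no bond of the drawn skeleton is broken. The open-chain reactant is `[H]/[N:1]=[CH:9]\[C:8](N)=[NH+:2]/[CH2-:4]`, and the product is `N[C:8]1=[CH:9][NH:1][CH2:4][NH:2]1`.

What can be read off the drawings? In the reactant the chain runs from N1 over C9 and C8 to N2 and ends at C4. N1 carries a hydrogen and is doubly bonded to C9. C8 carries an amino group and is doubly bonded to N2, which has a formal positive charge. C4 is a methylene end with a formal negative charge. The two ends of this chain are N1 and C4, so joining them closes a ring of five atoms: N1, C9, C8, N2 and C4.

What happens to the bonds inside the chain? In the product N1-C9 and C8-N2 drop to single bonds, and C8-C9 rises to a double bond. N2 has its formal charge gone, and so has C4. The amino group stays on C8 throughout.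

That leaves several questions. How long is the new bond at the points along the way, and what does each point cost in energy? Where on the path does the transition state lie? Do the bonds change in one go or in separate phases? How high is the barrier?

Two conventions are needed to follow the path. For the energies, energies are given in electronic energy at B3LYP-D3(BJ)/def2-SVP in the gas phase, unless something else is named, and a barrier is counted from the minimum at the reactant end of the path. For the bonds, by bond order is meant the Wiberg bond order in the IAO basis, by charge the IAO charge.

Where do the two chain ends stand at the start of the stretch? The thing to look at is the distance between the methylene carbon and the imine nitrogen. 1% into the stretch of the path in which the bonds change, the electronic energy at B3LYP-D3(BJ)/def2-SVP in the gas phase stands at 10.8 kcal/mol above the minimum at the reactant end of the path; C4-N1 is 2.81 Å long (bond order 0.19).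

Do the bonds change in separate phases? According to the calculation, along the path the bonds change in one stage.

Where does the transition state lie? The calculation finds that the transition state comes at 45% of the stretch of the path in which the bonds change. By another measure, judged by how far the bond changes have come, the transition state is early.

What does the molecule look like at that point? Again the pair to watch is the methylene carbon and the imine nitrogen, with the energy beside it. 45% into the stretch of the path in which the bonds change, the electronic energy at B3LYP-D3(BJ)/def2-SVP in the gas phase stands at 19.9 kcal/mol above the minimum at the reactant end of the path; C4-N1 is 2.32 Å long (bond order 0.46).

At which point is the new bond midway in its change? The calculation finds that C4-N1 is half changed at 54% of the stretch of the path in which the bonds change.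

How high, then, is the barrier? For the ring closure the calculation gives a barrier of 19.9 kcal/mol in electronic energy above the minimum at the reactant end of the path at B3LYP-D3(BJ)/def2-SVP in the gas phase. On the same geometries the calculation gives a barrier of 18.4 kcal/mol in electronic energy above the minimum at the reactant end of the path at ωB97M-V/def2-TZVP//B3LYP-D3(BJ)/def2-SVP in the gas phase.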